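`Brc1ccc([C@@H:4]([O:5][CH:7]=[CH2:6])[CH:1]=[CH2:2])cc1`

C6-C2 forms and O5-C4 breaks, and these two are the whole change of connectivity. In the same step C7-O5 rises to a double bond, C4-C1 rises to a double bond, C6-C7 drops to a single bond and C1-C2 drops to a single bond. Whole reaction, with labels: `Brc1ccc([C@@H:4]([O:5][CH:7]=[CH2:6])[CH:1]=[CH2:2])cc1>>Brc1ccc(/[CH:4]=[CH:1]/[CH2:2][CH2:6][CH:7]=[O:5])cc1`.

Reactant: `C=CO[C@@H](C=C)c1ccc(Br)cc1`, labelled `Brc1ccc([C@@H:4]([O:5][CH:7]=[CH2:6])[CH:1]=[CH2:2])cc1`. It is an open-chain ether, with O5 carrying two carbon arms. On one side sits C7, a vinyl carbon with one hydrogen, double-bonded to the methylene end C6. On the other side sits C4, a saturated stereocentre carrying one hydrogen, the bromophenyl ring and C1. C1 has one hydrogen and is double-bonded to the methylene end C2. The bromine stands para to C4 on the benzene ring. Going along the chain from C6 through C7, O5, C4 and C1 to C2 gives six atoms, and the reacting atoms form a ring of six atoms at the transition state. The bromophenyl ring on C4 is the one substituent on these atoms; C1, C2, C6 and C7 carry hydrogens.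

Product: `O=CCC/C=C/c1ccc(Br)cc1`, labelled `Brc1ccc(/[CH:4]=[CH:1]/[CH2:2][CH2:6][CH:7]=[O:5])cc1`. It is an open-chain aldehyde. O5 is the carbonyl oxygen on C7, and C7 keeps its hydrogen as the aldehyde carbon. C6 and C2 are two adjacent methylene groups in the chain. C1 is an alkene carbon attached to C2. The bromophenyl ring stays on C4, with the bromine still para to C4, and C4 is now an alkene carbon with one hydrogen. The double bond is drawn with the ring and the chain on opposite sides.

As drawn, this reaction is a Claisen-type [3,3]-sigmatropic rearrangement of an allyl vinyl or allyl aryl ether, sulfide or amine; a card of that class is counted over 42 such reactions that we have computed ourselves, each with a path that joins its two ends; all of them are computed here along the path that passes through a boat-shaped saddle point and forms the new stereogenic double bond in the (E) form, and start from a 4-substituted allyl vinyl ether. A barrier counts from the minimum at the reactant end of the path; all energies are electronic, at ωB97M-V/def2-TZVP//B3LYP-D3(BJ)/def2-SVP in the gas phase. Eight of ten barriers of the card lie between 32.3 kcal/mol and 36.5 kcal/mol; the median is 34.6 kcal/mol. As an estimate for a member left out, the median of the others has a mean absolute error of 1.3 kcal/mol; for 76% of the members it lies within two kcal/mol. The card's estimate for this reaction, made without it, comes to 34.6 kcal/mol. Computed for this reaction itself, the barrier is 34.2 kcal/mol. Among the card's barriers this one lies inside the span that holds eight of ten. The estimate came out 0.4 kcal/mol too high, a miss smaller than the card's mean error of 1.3 kcal/mol. At the saddle point, C6-C2 measures 2.45 Å to 2.62 Å in eight of ten of the card's reactions, 2.55 Å by the card's estimate and 2.62 Å in the calculation; O5-C4 measures 2.00 Å to 2.08 Å in eight of ten of the card's reactions, 2.02 Å by the card's estimate and 2.02 Å in the calculation. As judged by how far its bonds have changed, the saddle point is central.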